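Which groups sit on or next to the reacting atoms can be read off the reaction as drawn: `CC/[CH:6]=[C:1](\C)[C:7](=[OH+])[CH:5]=[CH2:3]>>CC[C@@H:6]1[CH2:3][CH+:5][C:7](O)=[C:1]1C`. C6 bears an ethyl group and one hydrogen, and its double-bond partner C1 bears a methyl group. C3 is a bare methylene end, with two hydrogens and no other group, and its double-bond partner C5 bears one hydrogen. C7 stands between C1 and C5 and bears the oxygen, which in the reactant carries a hydrogen and the positive charge.

As drawn, from left to right, this step is a Nazarov cyclisation.

What, then, is the reactant as a whole? It is an open-chain cation. Its two carbon-carbon double bonds stand one on each side of C7: one runs from C1 to C6, the other from C5 to C3. The methyl group on C1 is a branch of the chain, and the ethyl group on C6 continues it.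

What is the product? It is a cation as well, and it holds a ring of five carbon atoms. Going round the ring, the atoms run C1, C6, C3, C5, C7 and back to C1. Every group stays on its atom: the methyl group on C1, the ethyl group on C6, the oxygen on C7. That oxygen is now drawn as a hydroxyl group, and the positive charge is drawn on C5, which still bears its one hydrogen. The one double bond drawn in the ring has the methyl group at one end and the hydroxyl group at the other. C3 is now a ring methylene, and C6 is a stereocentre, drawn with one configuration.

Which bonds change between these two structures? C3-C6 forms, and it is the one new bond of the step. It joins the methylene end of the chain to the carbon that bears the ethyl group. No bond breaks. C3-C5 drops to a single bond. C1-C6 drops to a single bond.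

How far a bond has come means the share that it has made of its change in Wiberg bond order between the path's two ends; energies are electronic, at B3LYP-D3(BJ)/def2-SVP, in the gas phase, counted from the minimum at the reactant end of the path. 14.2 kcal/mol is the barrier, -8.1 kcal/mol the reaction energy. At the saddle point C3-C6 measures 2.13 Å (bond order 0.42).

40%: so far the forming bond has come at the saddle point; over 134 steps of the class, computed alike, the median is 40%, and the middle eight tenths run from 33% to 50%: this step lies inside that span. Of these steps the half with a reaction energy of -5.8 kcal/mol or under has its saddle points at a median of 36%, the other half at 46%: in this class the bonds have come less far at the saddle points of the steps with the lower reaction energies; this step is of the half with the lower reaction energies. Over 154 classes computed alike the classes' saddle points lie at a median of 26% in the most downhill third of the classes, by their median reaction energies (-108.0 kcal/mol to -35.0 kcal/mol), of 39% in the middle third and of 51% in the third at the uphill end (-10.0 kcal/mol to +38.3 kcal/mol); this step's class, at -5.8 kcal/mol, stands in the last third; for related steps textbooks know this direction, the more downhill the earlier the saddle point, as the Hammond postulate. A next step of this step's class has 10 points to allow for around the class's median: eight of ten or more of its steps keep within that; less far the lower that next step's reaction energy.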